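In `CCC[C:9]#[N+:8][CH-:4][C:6](C)=[C:5](C)[CH3:3]>>CCC/[CH:9]=[N:8]/[CH:4]=[C:6](/C)[C:5](C)=[CH2:3]`, the H3-C9 bond has to be made and the H3-C3 bond has to be broken. As drawn, from left to right, this step is a [1,6] shift of hydrogen from a methyl group, cis to the dipole on the far carbon of the vinyl group, to the nitrile carbon of a C-vinyl nitrile ylide, giving a 2-azatriene. The reactant carries a propyl group on C9, and C9 is joined by a triple bond to N8. N8 bears the formal positive charge; its other neighbour, C4, bears the formal negative charge and one hydrogen. C4 is bonded to C6, which carries a methyl group and a double bond to C5. C5 carries another methyl group and C3, the methyl carbon that bears H3. In the product, C3 is a methylene end: the C3-C5 bond rises to a double bond. The C5-C6 bond drops to a single bond, and the C6-C4 bond rises to a double bond. C9 now bears the former H3 beside the propyl group and a double bond to N8, and the product carries no formal charges. In this class one molecule passes through the saddle point; level, geometries and harmonic frequencies: B3LYP-D3(BJ)/def2-SVP, gas phase; both barriers count from the reactant at its lowest located minimum. The zero-point energy is the vibrational energy left at absolute zero; the saddle point's share less the starting point's is added to the electronic barrier. This step's barrier is 11.0 kcal/mol in electronic energy and 8.8 kcal/mol with zero-point energy: a correction of -2.2 kcal/mol. 166 steps of the class are counted: their median correction is -2.2 kcal/mol, and four of five run from -2.5 kcal/mol to -2.0 kcal/mol; this step's correction lies inside that range. The class's lesson for a further step: electronic barrier less 2.2 kcal/mol for the barrier with zero-point energy; a margin of 0.3 kcal/mol covered at least four in five counted steps. 11.0 kcal/mol less 2.2 kcal/mol leaves 8.8 kcal/mol; computed: 8.8 kcal/mol; the gap, 0.0 kcal/mol, lies inside the margin.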